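I am looking at `COC(=O)[C@@H]1[C@@H]([N+](=O)[O-])[C@H:8]2[CH:5]=[N:7][C@:6]1(C)[N:1]=[N:4]2>>COC(=O)[C@@H]1[C@@H]([N+](=O)[O-])[CH:8]=[CH:5][N:7]=[C:6]1C.[N:4]#[N:1]`: how far along its path does the saddle point of this step lie, and where does that stand among steps of the same class?

The bonds to name are C6-N1 and N4-C8: both break, and no bond between two unbonded atoms has to be made. The step drawn here, read from left to right, is a retro-Diels-Alder loss of dinitrogen from the bicyclic adduct of an azine and an alkene.

Now take the reactant piece by piece. It has two bridgehead carbons, C6 and C8, joined by three bridges of two atoms each. One bridge is the pair N1 and N4, doubly bonded to each other, with N1 attached to C6 and N4 attached to C8. The second bridge is the pair C5 and N7, also doubly bonded, with C5 attached to C8 and N7 attached to C6. The third bridge is a pair of saturated carbons. One of them bears the nitro group, drawn with a positive nitrogen and a negative oxygen, and is bonded to C8. The other bears the methyl ester group and is bonded to C6. Any two bridges with the bridgeheads make a six-membered ring.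

Next, look at what sits on the reacting atoms. C6 carries no hydrogen: its fourth bond goes to a methyl group. C8 carries one hydrogen, and so does C5. N1, N4 and N7 carry no group at all. The nitro group and the ester group stand on no atom of a breaking bond; each stands one atom away from a bridgehead.

With C6-N1 and N4-C8 broken, N1 and N4 leave as dinitrogen, `[N:4]#[N:1]`, and N1-N4 rises to a triple bond. What stays behind is `COC(=O)[C@H]1[C:6](C)=[N:7][CH:5]=[CH:8][C@@H]1[N+](=O)[O-]`, a six-membered ring made of C6, N7, C5, C8 and the two saturated carbons. In that ring C6-N7 rises to a double bond, C8-C5 rises to a double bond, and C5-N7 drops to a single bond. C6 keeps N7, its methyl group and the carbon with the ester group as neighbours. C8 keeps C5, its hydrogen and the carbon with the nitro group.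

The question for the path is how far C6-N1 and N4-C8 have each come at the saddle point.

At B3LYP-D3(BJ)/def2-SVP in the gas phase: electronic energies, counted from the minimum at the reactant end of the path; a bond's progress is the share made of its change in Wiberg bond order between the path's two ends. The barrier comes to 6.1 kcal/mol, the reaction energy to -38.0 kcal/mol. At the saddle point C6-N1 measures 1.79 Å (bond order 0.59) and N4-C8 measures 1.83 Å (bond order 0.58). On the mean the two breaking bonds have come 36% of their way at the saddle point; the 376 steps of its class computed alike show a median of 39%, eight of ten between 36% and 42%: this step lies at the lower edge of that span, within a point of its end. Of these steps the half with a reaction energy of -35.3 kcal/mol or under has its saddle points at a median of 38%, the other half at 39%: within a point of each other: in this class the two halves do not part; this step is of the more downhill half. Beside two other classes computed alike, from the most downhill on, each with its median reaction energy and the median of how far the bonds have come at its saddle points: this step's own class, 376 steps: -35.3 kcal/mol, 39%; 507 steps of the kind a 1,3-dipolar cycloaddition of an azide to an alkene: -20.3 kcal/mol, 35%; 51 steps of the kind a ring opening of an aziridine to an azomethine ylide: -1.2 kcal/mol, 58%. In this step's class the bonds have come within 3 points of the class's median in eight of ten or more of the steps: so much to allow for on a next step of the class. At the more reliable ωB97M-V/def2-TZVP the median reaction energy for the ring opening of an aziridine to an azomethine ylide would be about +7 kcal/mol in place of -1.2 kcal/mol, so over half of the steps counted for it are uphill, not downhill.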